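How high is the barrier in this step, `c1(c(Cl)[c:3]c(cc1Cl)N(C[CH:2]=[CH2:5])C(=O)Nc1sc2c(ccc(OC(F)(F)F)c2)n1)O>>O=C(N1C[CH:2][CH2:5][c:3]2c(Cl)c(O)c(Cl)cc21)Nc1sc2c(ccc(OC(F)(F)F)c2)n1`? Let us read the reactant as drawn. C3 is a ring carbon with an open valence. One ring neighbour of C3 carries the urea nitrogen, and the other carries a chlorine. That nitrogen also bears the allyl group, whose terminal methylene C5 is double-bonded to C2. The new bond is C5-C3, and C5-C2 drops to a single bond. In the product the open valence sits on C2. What happens here is a closure of a six-membered ring by an aryl radical on an allyl group.

From the structures, the forecaster reasoned that an aryl radical was very reactive. It expected a strong new bond and a strongly exothermic step. The forecaster expected an early transition state with a long forming bond. It thought the ring closure might shorten that bond slightly. The forecaster argued that the tether would add some cost. The allyl arm would have to rotate before C5 could reach the radical orbital. It concluded that the barrier would stay low despite that cost.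

Now the geometry. For the double bond, the computation shows C5-C2 of length 1.32 Å at the path's reactant end. The forming bond appears as C5-C3 at 2.38 Å at the transition state, beside C5-C2 of length 1.34 Å in the transition state. The guess of 2.30 Å for C5-C3 is 0.08 Å shorter than the calculated value. The closed ring has a C5-C3 distance of 1.51 Å at the product end, with C5-C2 measuring 1.49 Å at the path's end.

What is the barrier, then? Both geometries and energies rest on OrbMol v2, which is a neural network potential. Counting starts at the starting minimum, with gas-phase electronic energy. For this step, the calculation finds a barrier that comes to 1.9 kcal/mol. The blind forecast of 8.0 kcal/mol for the barrier lies 6.1 kcal/mol over the calculated value. Last comes a reaction energy that comes to -41.5 kcal/mol between the two end minima. One starting conformer underlies the barrier. The potential stands in for ωB97M-V in def2-TZVPD.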